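`C/[N+:2]([CH2-:6])=[CH:1]/C.CO[C:4]#[C:3]C>>CO[C:4]1=[C:3](C)[CH2:6][N:2](C)[C@H:1]1C`

`C=C/[CH:1]=[N+:2](/C)[CH2-:6].CO[C:4]#[C:3]C>>C=C[C@@H:1]1[N:2](C)[CH2:6][C:3](C)=[C:4]1OC`

Taken from left to right as drawn, the one reaction is a 1,3-dipolar cycloaddition of an azomethine ylide to an alkyne and so is the other.

The methyl member and the vinyl member differ in one group: C1 bears a methyl group in the methyl member and a vinyl group in the vinyl member. On the left-hand side of each reaction stand two molecules. One is the azomethine ylide, in which C1 is double-bonded to N2, N2 bears a positive formal charge and a methyl group, and C6 is a methylene end with a negative formal charge, bonded to N2. The other is the alkyne, with C4 triple-bonded to C3, a methoxy group on C4 and a methyl group on C3. On the right-hand side of each stands one molecule with a five-membered ring of C1, N2, C6, C3 and C4. Two bonds are new there: C1-C4 and C6-C3. C1-N2 drops to a single bond, C4-C3 drops to a double bond, and the formal charges on N2 and C6 are gone. No connection between atoms is lost. The changed group stands on C1 on both sides, directly on an atom whose bonds change: on the left-hand side on the carbon of the C1-N2 double bond, on the right-hand side on the ring carbon joined to N2 and C4.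

The four numbers rest on the structures optimised at B3LYP-D3(BJ)/def2-SVP; for both members the reaction energy is taken between the separate, relaxed molecules of the two sides, right-hand side less left-hand side; reaction energies are ranked with their signs, the more negative being the lower, and not ranked at 1.0 kcal/mol or less apart; only the level changes; the reaction energies stay electronic and in the gas phase.

At B3LYP/def2-SVP the methyl member shows a reaction energy of -81.7 kcal/mol, the vinyl member one of -74.8 kcal/mol, so that the methyl member lies 6.9 kcal/mol lower.

The methyl member has a reaction energy of -89.5 kcal/mol at B3LYP-D3(BJ)/def2-SVP, the vinyl member one of -83.3 kcal/mol; the two differ by 6.2 kcal/mol, with the methyl member the lower.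

Subtracting the methyl member's reaction energy from the vinyl member's gives the energy of a formal exchange: the vinyl member's reaction forwards, the methyl member's backwards.

From B3LYP/def2-SVP to B3LYP-D3(BJ)/def2-SVP, -7.8 kcal/mol is the shift of the methyl member's reaction energy and -8.5 kcal/mol that of the vinyl member's; the difference was +6.9 kcal/mol and becomes +6.2 kcal/mol: a change of 0.7 kcal/mol.

The count for this class covers 545 pairs built from 374 reactions: a reaction energy shifts by 7.2 kcal/mol in the median, a difference by 0.6 kcal/mol (sizes only); eight in ten differences change by 1.1 kcal/mol at most; ranking is possible at B3LYP/def2-SVP for 483 pairs: at B3LYP-D3(BJ)/def2-SVP the ranking comes out the same in 462, opposite in none, too close to call in 21; that count includes this pair.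

In the case of one more pair from this class, estimate the difference at B3LYP-D3(BJ)/def2-SVP by the one at B3LYP/def2-SVP; eight times out of ten the two lie within 1.1 kcal/mol; the ranking is kept in 462 of 483 ranked pairs; single reaction energies are shifted at least twice as much, 7.2 kcal/mol against 0.6 kcal/mol in the median; what is measured is the change of level, not the error of either level.

The rule, applied to this pair, misses by 0.7 kcal/mol, within the 1.1 kcal/mol allowed; and the methyl member keeps the lower reaction energy from B3LYP/def2-SVP to B3LYP-D3(BJ)/def2-SVP.

How often such an estimate holds was counted on some computed cases of the class; for further cases it may hold less often.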